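`CO[C:9]1=[C:3](C=O)[C@H:4]2CC[C@@H:2]1[C:8]2=[O:5]>>CO[C:9]1=[CH:2]CC[CH:4]=[C:3]1C=O.[C-:8]#[O+:5]`

`CO[C:9]1=[C:3](Cl)[C@@H:4]2CC[C@H:2]1[C:8]2=[O:5]>>CO[C:9]1=[CH:2]CC[CH:4]=[C:3]1Cl.[C-:8]#[O+:5]`

The two reactions shown share their class: either one, taken from left to right as drawn, is a cheletropic loss of carbon monoxide from a cyclic ketone to a diene.

In both reactions the left-hand side is one bicyclic ketone, built on a six-membered carbon ring with a one-carbon carbonyl bridge across it, and the right-hand side holds two molecules: a six-membered ring diene and carbon monoxide. On the left, the bridge carbon C8 carries O5 and is bonded to the ring atoms C2 and C4, while a ring double bond joins C3 to C9, the atom that bears the methoxy group. On the right, C8 and O5 form the carbon monoxide. C4-C8 and C2-C8 break, and with them the bridge is gone. C4-C3 and C9-C2 each rise to a double bond, C8-O5 rises to a triple bond, and C3-C9 drops to a single bond. The one group that is changed is the group on C3: a formyl group in the formyl member, a chlorine atom in the chloro member. It sits on C3 on both sides of each reaction. C3 is itself an atom whose bonds change, and it is bonded to C4, the atom that loses C8.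

The four reaction energies are computed at B3LYP-D3(BJ)/def2-SVP for the gas phase; both reaction energies are defined alike: the difference between the separate, relaxed molecules of the two sides, with the left-hand side subtracted; two reaction energies within 1.0 kcal/mol of each other are too close to call; otherwise the more negative one is named as the lower; structures are not part of the comparison: reactants and products are those of B3LYP-D3(BJ)/def2-SVP, and so are the harmonic frequencies; in the free energies the temperature is 298.15 K and each molecule is an ideal gas at 1 atm; both reactions split one molecule into two; the entropy gained with the new free motion enters only the free energy, with a minus sign.

The formyl member has a reaction energy of 12.8 kcal/mol in electronic energy, the chloro member one of 10.0 kcal/mol, so that the chloro member lies 2.8 kcal/mol lower.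

Taken in free energy, the reaction energy is -2.1 kcal/mol in the formyl member's case and -4.6 kcal/mol in the chloro member's: a difference of 2.5 kcal/mol, and the chloro member lies lower.

The chloro member's reaction energy less the formyl member's equals the energy of an exchange on paper, in which the chloro member's reaction runs forwards and the formyl member's backwards.

On going from electronic energy to free energy the reaction energy of the formyl member shifts by -14.9 kcal/mol, the one of the chloro member by -14.6 kcal/mol; the difference between the two changes by 0.3 kcal/mol, from -2.8 kcal/mol to -2.5 kcal/mol.

The count for this class covers 320 pairs built from 264 reactions: one reaction energy shifts by 14.8 kcal/mol and a pair's difference by 0.3 kcal/mol (median sizes); in eight pairs out of ten the difference changes by 0.7 kcal/mol at most; for the 192 pairs that can be ranked in electronic energy, the ranking in free energy is the same in 163, reversed in none and too close to call in 29; this pair was itself counted.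

If a further pair from the class is to be judged, take the difference as it stands in electronic energy and use that value in free energy: eight pairs out of ten stay within 0.7 kcal/mol; in 163 of the 192 ranked pairs the lower member stays the same; the 0.3 kcal/mol of a difference compares with 14.8 kcal/mol for a reaction energy on its own: at least double; agreement between the two settings is counted; the accuracy of the harmonic treatment is a separate matter.

Carried over unchanged, this pair's difference would be off by 0.3 kcal/mol, within the 0.7 kcal/mol allowed; the ranking is the same both times: the chloro member lies lower in electronic energy and in free energy.

How often such an estimate holds was counted on some computed cases of the class; for further cases it may hold less often.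

On the same geometries the more reliable ωB97M-V/def2-TZVP gives electronic reaction energies of +7.5 kcal/mol for the formyl member and +5.8 kcal/mol for the chloro member.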